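The first thought on seeing these structures would be of the two carbonyl groups next to each other in the ring. The step is drawn as `COC(OC)[C:2]1=[C:9](Cl)[C:1](=O)[C:5](=[O:7])[N:6]1C>>COC(OC)/[C:2]([C:9](Cl)=[C:1]=O)=[N:6]\C.[C-:5]#[O+:7]`. The step drawn here, read from left to right, is a loss of carbon monoxide from a pyrrole-2,3-dione to an imidoylketene.

Take the drawing piece by piece. The reactant `COC(OC)[C:2]1=[C:9](Cl)[C:1](=O)[C:5](=[O:7])[N:6]1C` is a five-membered ring. Going round it, one meets N6, C2, C9, C1 and C5. C5 carries O7 and is joined to both N6 and C1, and C1 carries the other carbonyl oxygen. C9 bears the chlorine, C2 bears the carbon with two methoxy groups, and N6 bears a methyl group. One molecule goes in and two come out. Two bonds break, N6-C5 and C5-C1, and that frees C5 and O7 as carbon monoxide, `[C-]#[O+]`. What stays behind is the open chain `C/[N:6]=[C:2](/[C:9](Cl)=[C:1]=O)C(OC)OC`. In it N6-C2 rises to a double bond, C1-C9 rises to a double bond, and C9-C2 drops to a single bond, while in the carbon monoxide C5-O7 rises to a triple bond. The chlorine, the methyl group and the two methoxy groups stay on their atoms.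

The forecaster reasoned that C5-C1 joined two electron-poor carbonyl carbons. It reasoned that repulsion between those carbonyl groups would weaken this bond, and that it should stretch the further of the two. The forecaster argued that N6-C5 was an amide bond backed by the nitrogen lone pair, so this bond should stretch less at the saddle point. The forecaster judged that easing the repulsion between the carbonyls would help the step along. It argued that breaking an amide bond and a carbon-carbon bond while building a ketene should still be costly. The forecaster reasoned that the step would cost energy overall and that one bond would be largely broken while the other would remain. It concluded that the saddle point would be central.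

Now the calculated path. The calculation locates a saddle point with a single imaginary frequency of 198i cm-1. The path has a single stage.

Take the amide side of the ring. The reactant has N6-C5 measuring 1.40 Å at the reactant end of the path, and the optimised saddle point has N6-C5 measuring 2.17 Å at the transition state. The forecast of 1.66 Å for N6-C5 turned out 0.51 Å too short.

Now the carbon-carbon side of C5. The same comparison sets C5-C1 measuring 1.57 Å at the reactant end of the path beside C5-C1 measuring 2.39 Å at the transition state. The forecast of 2.10 Å for C5-C1 turned out 0.29 Å too short.

Next comes the energy, with one convention for all of it: unless the sentence names something else, read every energy as electronic energy at ωB97M-V/def2-TZVP on geometries from B3LYP-D3(BJ)/def2-SVP in the gas phase and every barrier as measured from the minimum at the reactant end of the path. For the whole step, from the ring to the open chain and carbon monoxide, the calculation gives a reaction energy of 34.7 kcal/mol at ωB97M-V/def2-TZVP//B3LYP-D3(BJ)/def2-SVP in the gas phase, in electronic energy, between the minima at the two ends of the path. The climb to the saddle point is the number a chemist wants for planning. With the saddle point and the minima on both sides kept as optimised at B3LYP-D3(BJ)/def2-SVP, the barrier in electronic energy above the minimum at the reactant end of the path in the gas phase comes to 50.6 kcal/mol at B3LYP-D3(BJ)/def2-SVP, 46.1 kcal/mol at B3LYP-D3(BJ)/def2-TZVP, 52.5 kcal/mol at ωB97X-D/6-311+G(d,p), 52.2 kcal/mol at ωB97X-D/def2-TZVP and 48.3 kcal/mol at ωB97M-V/def2-TZVP. The blind forecast of 35.0 kcal/mol for the barrier in electronic energy above the minimum at the reactant end of the path at ωB97M-V/def2-TZVP//B3LYP-D3(BJ)/def2-SVP in the gas phase turned out 13.3 kcal/mol too low.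

The surrounding medium was tried as well. At B3LYP-D3(BJ)/def2-SVP, in electronic energy, the SMD (solvation model based on density) continuum model of toluene in place of the gas phase raises the barrier, counted from the reactant at its lowest located minimum, by 4.3 kcal/mol. At B3LYP-D3(BJ)/def2-SVP, in electronic energy, the SMD (solvation model based on density) continuum model of acetonitrile in place of the gas phase raises the barrier, counted from the reactant at its lowest located minimum, by 6.5 kcal/mol.

Back at the saddle point, the question is how much of each bond remains. For that, by bond order is meant the Wiberg bond order in the IAO basis, by charge the IAO charge, at B3LYP-D3(BJ)/def2-SVP. The two breaking bonds show a bond order of 0.27 for N6-C5 at the transition state and a bond order of 0.17 for C5-C1. The departing carbonyl shows a bond order of 2.35 for C5-O7. The chain left behind shows a bond order of 1.75 for N6-C2, a bond order of 1.50 for C1-C9 and a bond order of 1.11 for C9-C2.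

Charges on the two carbons are worth a look too. On the departing carbon the reactant carries 0.38 e on C5 at the reactant end of the path, and the saddle point carries 0.16 e on C5 at the transition state. On its ketone neighbour the same pair reads 0.30 e on C1 at the reactant end of the path and 0.44 e on C1 at the transition state.

The motion across the top divides between the two bonds: N6-C5 makes up 40% of the stretching of the two breaking bonds in the imaginary mode, and C5-C1 makes up 60% of the stretching of the two breaking bonds in the imaginary mode. N6-C5 stands at 78% of its change in bond order at the transition state, and C5-C1 stands at 80% of its change in bond order. Both bonds are largely broken, so the forecaster's guess that one of them would remain does not hold. On average the two breaking bonds stand at 79% of their change in bond order. As to the look of the saddle point, the blind forecast that the transition state would be central does not hold: the saddle point is late.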